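The dipole `[CH:6]#[N+:1][O-:8]` is a chain of three atoms: the carbon C6, which carries a hydrogen, the nitrogen N1 with a formal positive charge, and the oxygen O8 with a formal negative charge. Its partner `O=C1CCC[C:3](Cl)=[CH:5]1` is a six-membered ring with a carbonyl group next to a carbon-carbon double bond. C5 carries a hydrogen and sits next to the carbonyl carbon. C3 carries the chlorine and a methylene group of the ring.

The dipole can lie across the double bond in two ways. On path 2, C6-C3 forms and O8-C5 forms, which gives `O=C1CCC[C@:3]2(Cl)[CH:6]=[N:1][O:8][C@H:5]12`. On path 1, C6-C5 forms and O8-C3 forms, which gives `O=C1CCC[C@@]2(Cl)ON=C[C@@H]12`. In each product a new ring of five atoms is fused to the old ring, and the chlorine stands on a carbon shared by the two rings. On either path the reacting atoms form a ring of five atoms at the transition state.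

The forecaster mistakenly reasoned that C6 is the nucleophilic end of the dipole and that O8 is the poorer nucleophile, whereas in a nitrile oxide like this one the oxygen is the nucleophilic end. It reasoned that the carbonyl group polarises the double bond, so that C3 should be the electrophilic end and C5 the carbanion-like end. The chlorine was expected to sharpen this polarisation by inductive pull at C3. On that mistaken view of the dipole, path 2 would pair the supposedly nucleophilic carbon with the electrophilic carbon, and path 1 was expected to suffer an orbital mismatch. The forecaster thought that the slimmer oxygen end at the fully substituted C3 should help path 1 somewhat, but it judged that charge transfer in the supposedly matched orientation would outweigh this. The forecaster expected that path 2 would have the lower barrier.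

For the numbers, energies are given in electronic energy at ωB97M-V/def2-TZVP//B3LYP-D3(BJ)/def2-SVP in the gas phase, unless something else is named, and a barrier is counted from the separated molecules. On the ranking of the two barriers, the blind forecast that path 2 would have the lower barrier does not hold: the barrier in electronic energy above the separated molecules at ωB97M-V/def2-TZVP//B3LYP-D3(BJ)/def2-SVP in the gas phase on path 2, 19.2 kcal/mol, is higher than that on path 1, 13.4 kcal/mol. As to its size, the blind forecast of 2.0 kcal/mol for the gap by which path 2 would lie below the other, both barriers taken in electronic energy above the separated molecules at ωB97M-V/def2-TZVP//B3LYP-D3(BJ)/def2-SVP in the gas phase, came out 7.8 kcal/mol too large. In the calculation, the barrier in electronic energy above the separated molecules at ωB97M-V/def2-TZVP//B3LYP-D3(BJ)/def2-SVP in the gas phase of path 2 lies 5.8 kcal/mol above that of path 1, and path 1 is favoured over path 2, of the paths computed.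

The product side comes next: the reaction energy in electronic energy between the separate, relaxed molecules of the two sides at ωB97M-V/def2-TZVP//B3LYP-D3(BJ)/def2-SVP in the gas phase on path 2, -39.8 kcal/mol, is higher than that on path 1, -47.5 kcal/mol.

The next question is how far the new bonds have come at each saddle point; by bond order is meant the Wiberg bond order in the IAO basis, at B3LYP-D3(BJ)/def2-SVP. On path 2, C6-C3 has covered 37% of the way to its product bond order at the transition state of path 2 and O8-C5 has covered 23% of the way to its product bond order. On path 1, C6-C5 has covered 33% of the way to its product bond order at the transition state of path 1 and O8-C3 has covered 22% of the way to its product bond order. Regarding position along the path, the transition state is early in both paths. Set side by side, the two paths are about the same in the mean share of their change in bond order that the two forming bonds have made and the synchronicity, all at the transition state.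

At the level of the geometries themselves, the barrier in electronic energy above the separated molecules at B3LYP-D3(BJ)/def2-SVP in the gas phase on path 2, 14.1 kcal/mol, is higher than that on path 1, 9.5 kcal/mol.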